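A: The step as drawn is `C1CC(Sc2nc(OC[CH:7]=[CH2:9])[c:3]c(n2)[C@@H](C)c2c(cccc2Cl)Cl)CC1>>C1[C@H:7]([CH2:9])[c:3]2c(O1)nc(SC1CCCC1)nc2[C@H](c1c(Cl)cccc1Cl)C`. C3 is a ring carbon with no hydrogen and an unpaired electron. One of its neighbours in the ring carries the allyloxy group, and the other carries an ethyl group with a dichlorophenyl ring on it. The cyclopentylthio group stands across the ring from C3, between the two nitrogens.

B: And the allyl group itself?

A: The methylene on oxygen is joined to C7, the inner alkene carbon, which bears one hydrogen. C9 is the terminal alkene carbon.

What happens here is an attack of an aryl radical on an allyl group that closes a five-membered ring.

B: Then which bonds change?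

A: C7-C3 forms, and C9-C7 becomes single. In the product, C9 is a methylene carbon with the unpaired electron, and C7 is part of the new ring.

B: At the transition state, how long is the forming bond, and what has become of the double bond?

A: The optimised structure has C7-C3 at 2.28 Å in the transition state, beside C9-C7 of length 1.35 Å in the transition state.

B: What do I set those against?

A: For the alkene bond, the two drawn species give C9-C7 of length 1.33 Å at the path's reactant end and a C9-C7 distance of 1.48 Å at the path's end. The new ring bond stands at a C7-C3 distance of 1.52 Å at the end of the path.

B: How large is the barrier, and where does the step finish?

A: Energies come in one frame: gas-phase electronic energy is meant, counted from the starting minimum. Coordinates and energies were obtained with a neural network potential named OrbMol v2. The calculation puts the step at a barrier of 2.4 kcal/mol. One starting conformer underlies the barrier.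

B: And the energy of the product?

A: The step comes with a reaction energy that comes to -32.5 kcal/mol from start to end of the path. The potential imitates ωB97M-V/def2-TZVPD.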